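The bonds to make and break can all be read off this drawing: `C/[N+:8]([O-:1])=[N:2]/C(F)(F)F.CC(=O)[C:4]#[CH:7]>>CC(=O)[C:4]1=[CH:7][N:2](C(F)(F)F)[N:8](C)[O:1]1`. Two bonds form, N2-C7 and O1-C4. No bond breaks outright. N2-N8 drops to a single bond, and C7-C4 drops to a double bond. N8-O1 is drawn single on both sides.

Start with the nitrogen compound, `C/[N+:8]([O-:1])=[N:2]/C(F)(F)F`. It offers a chain of three atoms: O1 is bonded to N8, and N8 is doubly bonded to N2. N8 carries a methyl group and a formal plus charge, O1 carries a formal minus charge, and N2 carries the trifluoromethyl group. The other partner, `[CH:7]#[C:4]C(C)=O`, is a small alkyne. C7 is the end with the one hydrogen, and C4 carries the acetyl group.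

The two ends of the chain, O1 and N2, each have to reach one carbon of the triple bond. The drawing pairs N2 with C7 and O1 with C4, so the acetyl group ends up on the carbon bonded to oxygen, and the hydrogen stays on the carbon bonded to N2. The product, `CC(=O)[C:4]1=[CH:7][N:2](C(F)(F)F)[N:8](C)[O:1]1`, is a five-membered ring that runs O1, N8, N2, C7, C4 and back to O1. N8 keeps its methyl group, N2 keeps its trifluoromethyl group, and neither nitrogen carries a formal charge any more. At the saddle point the reacting atoms form a ring of five atoms. How high is the barrier on the way to this product?

No structure was relaxed in a solvent: each number there rests on single points at the gas-phase geometries and is set against the gas phase; energies are electronic, at B3LYP-D3(BJ)/def2-SVP, the barrier counted from the complex of the two partners; 0.5 kcal/mol or less counts as about the same. For the step as drawn, the calculation finds a barrier of 24.9 kcal/mol in the gas phase. For acetonitrile, the conductor-like model raises the barrier by 0.6 kcal/mol; SMD raises it by 0.2 kcal/mol: the second counts as about the same as in the gas phase. For toluene, the conductor-like model raises the barrier by 0.4 kcal/mol; SMD lowers it by 0.3 kcal/mol: both count as about the same as in the gas phase. Acetonitrile and toluene leave the barrier about where the other does, 0.2 kcal/mol apart, both in the conductor-like model.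

The charges are IAO charges. The labelled atoms are O1, N8 and N2 of the chain and C4 and C7 of the triple bond: at them N2-C7 and O1-C4 form, N2-N8 drops to a single bond and C7-C4 drops to a double bond. At the transition state the labelled atoms bear 0.31 e less charge, signs aside, than at the reactant end of the path. In every 100 steps computed alike whose labelled atoms bear over 0.10 e less charge, signs aside, at the transition state, acetonitrile in the conductor-like model lowers the barrier in 31, raises it in 32 and leaves it about the same in 37: this step belongs to the 32 with the higher barrier; in SMD acetonitrile leaves this step's barrier about the same.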